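A carbonyl group and a para-bromophenyl group stand on the four-membered ring of `O=C1CC(c2ccc(Br)cc2)C1`, on ring carbons that are not bonded to each other. The reaction as drawn, with its reacting atoms labelled, is `O=[C:3]1[CH2:5][C@H:2](c2ccc(Br)cc2)[CH2:1]1>>O=[C:3]=[CH2:5].Brc1ccc([CH:2]=[CH2:1])cc1`. As drawn, from left to right, this step is a [2+2] cycloreversion of a cyclobutanone to a ketene and an alkene.

C3 is the carbonyl carbon: it bears the oxygen and is bonded to the two ring methylene carbons, C5 and C1. C2 is the ring carbon across from it: it bears one hydrogen and the para-bromophenyl group, and it is bonded to the same two methylene carbons. C1 and C5 each carry two hydrogens and no other substituent, and each of them stands between the carbonyl carbon and the aryl-bearing carbon. The bromine sits para to the point where the benzene ring joins C2.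

Two ring bonds break, C5-C2 and C1-C3, and these two share no atom. The ring therefore opens into two separate molecules. C5-C3 rises to a double bond, so the ketene `[CH2:5]=[C:3]=O` has C3 as its central carbon, doubly bonded to both oxygen and C5, and C5 as its methylene end. C2-C1 rises to a double bond, so the alkene `[CH2:1]=[CH:2]c1ccc(Br)cc1` has C2 bearing its hydrogen and the aryl group, and C1 as its methylene end. The carbon-oxygen double bond, the benzene ring and its bromine stand unchanged on both sides of the arrow.

On geometries from B3LYP-D3(BJ)/def2-SVP throughout: electronic energies in the gas phase, with barriers from the reactant at its lowest located minimum. +3.3 kcal/mol: by so much this step's barrier moves from M06-2X/def2-TZVP, 45.4 kcal/mol, to ωB97M-V/def2-TZVP, 48.7 kcal/mol. The class's own record, 41 steps computed alike: a median move of +2.3 kcal/mol, eight of ten from +1.9 kcal/mol to +3.2 kcal/mol: this step lies over the upper end of that span. In eight of ten or more of these steps the class's median, added to the barrier at M06-2X/def2-TZVP, gave the barrier at ωB97M-V/def2-TZVP to within 0.9 kcal/mol: on a next step of the class computed alike allow for that much. Held against this step: the sum, 47.7 kcal/mol, lies 1.0 kcal/mol from the barrier at ωB97M-V/def2-TZVP, 48.7 kcal/mol: outside the allowance.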